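Study notes on one ring closure. Groups first, in the step as drawn: `CC1([C@@H]2[C@@H](COC(C)=O)c3c([C@@]2(C)CCC1)c(OC[CH:8]=[CH2:4])[c:1]c(c3O)C(C)C)C>>C[C@@]12c3c([C@@H]([C@H]1C(C)(C)CCC2)COC(C)=O)c(c(C(C)C)[c:1]1[C@H:8](COc13)[CH2:4])O`. C1 is a ring carbon with no hydrogen and no substituent, a radical centre as drawn. One neighbour of C1 carries the isopropyl group, and the other carries the ether oxygen of the allyl chain. C8 is the inner alkene carbon, joined to the methylene group next to that oxygen, and C4 is the terminal methylene carbon. Bonds to track: C8-C1 forms, and C4-C8 becomes a single bond.

The step is a closure of a five-membered ring by an aryl radical on an allyl group.

The forecaster reasoned that a very reactive aryl radical gives way to an alkyl radical here, so it expected a strongly exothermic addition. It expected an early transition state with a long forming bond. The forecaster judged that the neighbouring groups would have only small effects on the electronic barrier. It thought polar help would be small because a methylene group separates the oxygen from the alkene. It expected that freezing the rotations of the allyl chain would add a small entropy penalty to the barrier.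

Now the geometry, one picture at a time. In the reactant, the alkene shows C4-C8 at 1.32 Å at the start of the path. The transition state has a C8-C1 separation of 2.33 Å in the transition state, next to C4-C8 at 1.34 Å in the transition state. On the forming bond: the guess of 2.32 Å for C8-C1 lay 0.01 Å too short. The product has C8-C1 of length 1.53 Å at the end of the path, along with C4-C8 measuring 1.48 Å in the path's last minimum.

How high is the climb? For the energies, barriers start from the minimum on the reactant side, as gas-phase free energy (Grimme's treatment of low modes, 298 K, 1 atm). The origin of the energies and geometries is OrbMol v2 (a neural network potential). The computation yields a 2.8 kcal/mol barrier. The blind forecast of 6.0 kcal/mol for the barrier proved 3.2 kcal/mol too high. For the step as a whole, the computed figure is a -32.1 kcal/mol reaction energy, between the minima at either end. One initial conformer stands behind the barrier. The potential imitates ωB97M-V with def2-TZVPD.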